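`O=[S:3]1(=O)[CH2:5][C:6](C(F)(F)F)=[CH:7][C@H:2]1c1ccccc1>>O=[S:3]=O.FC(F)(F)[C:6](=[CH2:5])/[CH:7]=[CH:2]/c1ccccc1`

`O=[S:3]1(=O)[CH2:5][C:6](C(F)F)=[CH:7][C@@H:2]1c1ccccc1>>O=[S:3]=O.FC(F)[C:6](=[CH2:5])/[CH:7]=[CH:2]/c1ccccc1`

The two reactions drawn here belong to one class: read from left to right, each is a cheletropic loss of sulfur dioxide from a 3-sulfolene to a diene.

What stays the same in the trifluoromethyl member and the difluoromethyl member is the skeleton: a five-membered sulfur ring with two oxygens on the sulfur. Going round it, S3 is bonded to C5, a methylene carbon, and C5 to C6. C6 is double-bonded to C7, and C7 is bonded to C2, which carries a phenyl ring and one hydrogen and closes the ring back onto S3. Two bonds break, the same ones in both reactions: C5-S3 and C2-S3. C5-C6 rises to a double bond, C7-C2 rises to a double bond, and C6-C7 drops to a single bond. No bond forms between atoms that were apart in the ring.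

The one group that is changed sits on C6. The trifluoromethyl member has three fluorines on that group's carbon; the difluoromethyl member has two fluorines and a hydrogen there. C6 holds neither of the breaking bonds. It stands next to C5, which loses its bond to S3, and its bonds to C5 and C7 are the ones that change from single to double and from double to single.

The products are sulfur dioxide, which holds S3 and its two oxygens and is the same from both reactions, and an open-chain diene. In that diene C5 is a terminal methylene on C6, C6 still holds the group, and the C7-C2 double bond is drawn trans, with the phenyl ring on C2.

Every barrier below is an electronic energy in the gas phase; the two barriers have one kind of zero: the reactant at its lowest located minimum; two barriers that lie 1.0 kcal/mol or less apart count as too close to call; one set of geometries, from B3LYP-D3(BJ)/def2-SVP, serves both levels.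

For the trifluoromethyl member the barrier at M06-2X/def2-TZVP is 27.6 kcal/mol, for the difluoromethyl member it is 26.6 kcal/mol, a gap of 1.0 kcal/mol: too close to call.

The trifluoromethyl member's barrier stands at 30.4 kcal/mol and the difluoromethyl member's at 29.2 kcal/mol at ωB97M-V/def2-TZVP; between the two lies a gap of 1.2 kcal/mol, the difluoromethyl member being the lower.

From M06-2X/def2-TZVP to ωB97M-V/def2-TZVP the trifluoromethyl member's barrier moves by +2.8 kcal/mol and the difluoromethyl member's by +2.6 kcal/mol; with its sign, as the difluoromethyl member's barrier less the trifluoromethyl member's, the gap reads -1.0 kcal/mol and then -1.2 kcal/mol: a move of 0.2 kcal/mol.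

With 397 pairs of 293 reactions of this class counted, the median size of a barrier's move is 2.1 kcal/mol, that of a gap's move 0.2 kcal/mol; 0.4 kcal/mol or less holds for eight of ten gaps; of the 240 pairs whose gap is called at M06-2X/def2-TZVP, the order is kept at ωB97M-V/def2-TZVP by 227, turned round by none and too close to call for 13; this pair is one of those counted.

Should a further pair of this class come up, the gap at ωB97M-V/def2-TZVP is estimated as the gap at M06-2X/def2-TZVP, plus or minus 0.4 kcal/mol in eight cases of ten; the barriers themselves move at least twice as far: 2.1 kcal/mol in the median against 0.2 kcal/mol; these numbers are on the change of level alone, not on how true either level is.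

Worked on this pair: a move of 0.2 kcal/mol, within the 0.4 kcal/mol that eight of ten keep; and an order that cannot be called at M06-2X/def2-TZVP is called at ωB97M-V/def2-TZVP: the lower barrier is the difluoromethyl member's.

How often such an estimate holds was counted on some computed cases of the class; for further cases it may hold less often.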